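`C[S@:6](=[O:4])[CH2:7][CH2:9]C(=O)c1ccccc1`

The bonds to look for are H9-O4, H9-C9 and C7-S6, and all three stand in this drawing: `C[S@:6](=[O:4])[CH2:7][CH2:9]C(=O)c1ccccc1>>C[S:6][OH:4].O=C(c1ccccc1)[CH:9]=[CH2:7]`. As drawn, from left to right, this step is a sulfoxide syn elimination.

Take the left side first. It holds a single molecule, a chain of three carbons with a sulfur group at one end and a phenyl ring at the other. Sulfur S6 carries a methyl group, the oxygen O4 through a drawn double bond, and the methylene carbon C7, and the drawing marks S6 as a stereocentre. C7 bears two hydrogens and is joined to C9, a second methylene carbon. C9 holds H9 and one further hydrogen, and its remaining bond goes to the carbonyl carbon of a ketone. The other substituent on that carbonyl carbon is the phenyl ring. Neither C7 nor C9 carries a branch.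

Now the changes. The oxygen O4 and the hydrogen H9 belong to the same molecule, on different carbon-bearing ends of the C7-C9 link. H9-C9 breaks and H9-O4 forms, which hands this hydrogen from carbon to oxygen. In the same step C7-S6 breaks, and the one molecule comes apart into two. In the transition state of this step, the ketone's carbonyl group is s-cis to the forming C7-C9 double bond.

The right side holds methanesulfenic acid, `C[S:6][OH:4]`, where S6 bears the methyl group and O4, S6-O4 has dropped from a double to a single bond, and O4 bears the former H9. Beside it stands phenyl vinyl ketone, `[CH2:7]=[CH:9]C(=O)c1ccccc1`, with C9-C7 as a new double bond next to the carbonyl group, C7 as a terminal methylene and one hydrogen on C9.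

In this class one molecule passes through the saddle point; level, geometries and harmonic frequencies: B3LYP-D3(BJ)/def2-SVP, gas phase; both barriers count from the reactant at its lowest located minimum. Added here is the change in zero-point energy, the energy that a molecule's vibrations keep even at absolute zero. 15.5 kcal/mol in electronic energy, 12.3 kcal/mol with zero-point energy: a correction of -3.2 kcal/mol. Over 66 counted reactions of the class: a median of -4.0 kcal/mol, -4.3 kcal/mol to -3.6 kcal/mol for four in five. A margin of 0.4 kcal/mol around the electronic barrier less 4.0 kcal/mol took in at least four in five of these reactions: keep it for a further reaction. Here: 15.5 kcal/mol less 4.0 kcal/mol leaves 11.5 kcal/mol, against 12.3 kcal/mol computed: 0.8 kcal/mol apart, outside the margin. The def2-SVP basis is too small for the bonds of oxidised sulfur. B3LYP-D3(BJ)/def2-SVP puts this step's electronic barrier too low: on the same geometries ωB97M-V/def2-TZVP gives 24.7 kcal/mol.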